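The forecaster's first thought on seeing `C=[CH:7][C:4](=[O:1])[C:3]#N>>[O+:1]#[C-:4].C=[CH:7][C:3]#N` was that this would be a three-centre process: a shift of the vinyl group from the carbonyl carbon to the cyano carbon, with the carbonyl carbon departing with its oxygen. The drawing itself fixes the bookkeeping. C4 carries O1 and is bonded to two carbons: C7, the inner carbon of the vinyl group, and C3, the carbon of the cyano group. On the product side C4 and O1 stand alone as `[C-:4]#[O+:1]`, and the other product, `C=[CH:7][C:3]#N`, has C7 bonded directly to C3. C4-C7 breaks, C4-C3 breaks, and C7-C3 forms.

The forecaster reasoned that the step would be intrinsically difficult. Two strong bonds at the carbonyl carbon would have to be loosened in one event, and the carbon-oxygen bond would have to contract toward the triple bond of the leaving molecule. The forecaster thought that the cyano group should help somewhat. Its carbon was expected to accept the migrating vinyl group readily, and the vinyl group was mistakenly expected to stabilise partial positive or radical character at the migrating carbon, which is itself vinylic and so gets no allylic stabilisation. The forecaster concluded that this help would be partial and that the step would remain hard.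

The forecaster assumed that the reaction would be close to thermoneutral overall, with a stable carbon monoxide molecule and a conjugated nitrile balancing the loss of the carbonyl compound. The forecaster reasoned that a difficult step of this kind should have a fairly symmetric transition state. The C4-C7 bond would be stretched, and the new C7-C3 contact would be of roughly the same length. Neither bond would be clearly made or broken. The forecaster concluded that the transition state would lie in the middle of the path.

For the energies that follow, barriers are counted from the minimum at the reactant end of the path; unless something else is named they are given in electronic energy, in the gas phase, at ωB97M-V/def2-TZVP//B3LYP-D3(BJ)/def2-SVP. The calculation gives an 88.3 kcal/mol barrier in electronic energy above the minimum at the reactant end of the path at ωB97M-V/def2-TZVP//B3LYP-D3(BJ)/def2-SVP in the gas phase. The blind forecast of 55.0 kcal/mol for the barrier in electronic energy above the minimum at the reactant end of the path at ωB97M-V/def2-TZVP//B3LYP-D3(BJ)/def2-SVP in the gas phase came out 33.3 kcal/mol too low. The step as drawn carries a -2.5 kcal/mol reaction energy in electronic energy between the minima at the two ends of the path at ωB97M-V/def2-TZVP//B3LYP-D3(BJ)/def2-SVP in the gas phase.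

Now the geometry of the saddle point, beginning with the bond that forms. The path ends with C7-C3 measuring 1.43 Å at the product end of the path and passes through C7-C3 measuring 1.79 Å at the transition state. The forecast of 2.00 Å for C7-C3 came out 0.21 Å too long. Next comes the bond from C4 to the vinyl carbon. The path opens with C4-C7 measuring 1.48 Å at the reactant end of the path and continues to C4-C7 measuring 2.01 Å at the transition state. The forecast of 2.05 Å for C4-C7 came out 0.04 Å too long, which counts as a hit. C4-C7 at the transition state, 2.01 Å, is longer than C7-C3, 1.79 Å. The bond from C4 to the cyano carbon has a course of its own. Here the path opens with C4-C3 measuring 1.49 Å at the reactant end of the path and continues to C4-C3 measuring 1.37 Å at the transition state. C4-C3 at the transition state, 1.37 Å, is shorter than C4-C7, 2.01 Å.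

How far has each bond come at the saddle point? In what follows, by bond order is meant the Wiberg bond order in the IAO basis, by charge the IAO charge, at B3LYP-D3(BJ)/def2-SVP. The optimised structure has a C7-C3 bond order of 0.48 at the transition state and a C4-C7 bond order of 0.38. Beside these stand a C4-C3 bond order of 1.20 and a C4-O1 bond order of 2.08. The bond order of C4-C7 at the transition state, 0.38, is smaller than that of C4-C3, 1.20. Expressed as progress, C7-C3 has made 43% of its change in bond order at the transition state, and C4-C7 has made 64% of its change in bond order. For the remaining bond, C4-C3 has made -22% of its change in bond order. Along the path the bonds change in one stage. Along the path C4-C3 lags behind C7-C3, and along the path C4-C3 lags behind C4-C7. On average the three forming and breaking bonds stand at 28% of their change in bond order at the transition state. The blind forecast that the transition state would be central does not hold: the transition state is early.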